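Start with the two molecules as drawn. In `COC(=O)C[N+:9](=[CH2:5])[O-:3]` the nitrogen N9 has three neighbours: the bare methylene end C5, joined to it by a double bond, the oxygen O3 with its formal negative charge, and a methylene that leads on to the methyl ester group. N9 itself bears the formal positive charge. In `CS(=O)(=O)[C:4](C)=[CH2:2]` the double bond runs between C4 and C2. C4 holds both a methyl group and a methylsulfonyl group, and C2 is a bare methylene end.

Which ends of these molecules can meet? C5 and O3 are the ends of the dipole, C4 and C2 the ends of the alkene, and two new bonds close a ring of five atoms. One orientation forms C5-C4 and O3-C2, with the substituted carbon bonded to carbon; on the endo path it gives `COC(=O)C[N:9]1[CH2:5][C@:4](C)(S(C)(=O)=O)[CH2:2][O:3]1`. The other forms C5-C2 and O3-C4, with the substituted carbon bonded to oxygen, and gives `COC(=O)C[N:9]1[CH2:5][CH2:2][C@@:4](C)(S(C)(=O)=O)[O:3]1`. In both orientations C5-N9 drops to a single bond, and the alkene bond between C4 and C2 drops to a single bond. Each orientation can run endo or exo, with the methylsulfonyl group as the reference group. That gives four rival paths: endo and exo with the substituted carbon at carbon, endo and exo with the substituted carbon at oxygen.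

What should the structures alone suggest about the four barriers? The forecaster reasoned that the methylsulfonyl group would make C2 the carbon that C5 seeks, which is probably mistaken: the group makes C2 electrophilic, and the nucleophilic end of this dipole is O3. The forecaster argued that O3 should reach the substituted carbon C4 with less trouble than the methylene end C5 could. The forecaster expected that the two paths with the substituted carbon at oxygen would lie well below the two with it at carbon. The forecaster thought that an endo approach would bring the sulfonyl oxygens close to the ester chain on nitrogen. The forecaster reasoned that repulsion there would put exo below endo in each pair.

Unless something else is named, barriers are counted from the separated molecules and given in electronic energy, in the gas phase, at ωB97M-V/def2-TZVP//B3LYP-D3(BJ)/def2-SVP. The blind forecast that the barriers would rise in the order the exo substituted carbon at oxygen path, the endo substituted carbon at oxygen path, the exo substituted carbon at carbon path and the endo substituted carbon at carbon path does not hold: in rising order of the barrier in electronic energy above the separated molecules at ωB97M-V/def2-TZVP//B3LYP-D3(BJ)/def2-SVP in the gas phase: the endo substituted carbon at oxygen path, 2.9 kcal/mol, and the endo substituted carbon at carbon path, 3.2 kcal/mol, about the same; the exo substituted carbon at oxygen path, 7.0 kcal/mol, and the exo substituted carbon at carbon path, 8.0 kcal/mol, about the same.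

How do the forming bonds stand at each saddle point? With the substituted carbon at oxygen, the optimised structures show lengths of 2.09 Å for C5-C2 and 2.18 Å for O3-C4 at the transition state of the endo substituted carbon at oxygen path, beside lengths of 2.13 Å for C5-C2 and 2.18 Å for O3-C4 at the transition state of the exo substituted carbon at oxygen path. With the substituted carbon at carbon, they show lengths of 2.23 Å for C5-C4 and 1.97 Å for O3-C2 at the transition state of the endo substituted carbon at carbon path, beside lengths of 2.16 Å for C5-C4 and 2.00 Å for O3-C2 at the transition state of the exo substituted carbon at carbon path.

Now each of the other paths beside the endo path with the substituted carbon at oxygen. The barrier in electronic energy above the separated molecules at ωB97M-V/def2-TZVP//B3LYP-D3(BJ)/def2-SVP in the gas phase of the exo substituted carbon at oxygen path lies 4.1 kcal/mol above that of the endo substituted carbon at oxygen path. The barrier in electronic energy above the separated molecules at ωB97M-V/def2-TZVP//B3LYP-D3(BJ)/def2-SVP in the gas phase of the exo substituted carbon at carbon path lies 5.1 kcal/mol above that of the endo substituted carbon at oxygen path. The barrier in electronic energy above the separated molecules at ωB97M-V/def2-TZVP//B3LYP-D3(BJ)/def2-SVP in the gas phase of the endo substituted carbon at carbon path and that of the endo substituted carbon at oxygen path lie 0.3 kcal/mol apart, which counts as about the same. The endo substituted carbon at oxygen path and the endo substituted carbon at carbon path lie too close to name a winner. Across the series the calculation spans a range of 5.1 kcal/mol between the lowest and the highest value of the barrier in electronic energy above the separated molecules at ωB97M-V/def2-TZVP//B3LYP-D3(BJ)/def2-SVP in the gas phase in the series.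

How far along are these transition states? Charges are IAO charges and bond orders are Wiberg bond orders in the IAO basis, at B3LYP-D3(BJ)/def2-SVP. For the orientation with the substituted carbon at oxygen, the transition state of the endo substituted carbon at oxygen path is early, and the transition state of the exo substituted carbon at oxygen path is early. For the other orientation, the transition state of the endo substituted carbon at carbon path is central, and the transition state of the exo substituted carbon at carbon path is central. O3-C2 and C5-C4 are about equally far along at the transition state of the exo substituted carbon at carbon path.

Then the oxygen end of the dipole at the four saddle points. In rising order of the charge on O3 at the transition state: the endo substituted carbon at oxygen path, -0.45 e, and the exo substituted carbon at oxygen path, -0.45 e, about the same; the exo substituted carbon at carbon path, -0.41 e, and the endo substituted carbon at carbon path, -0.40 e, about the same. The alkene ends come next, on the two endo paths. The calculation places -0.30 e on C2 at the transition state of the endo substituted carbon at oxygen path, along with -0.15 e on C4. For the other endo path it places -0.28 e on C4 at the transition state of the endo substituted carbon at carbon path, along with -0.19 e on C2.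

That leaves the ring products. In rising order of the reaction energy in electronic energy between the separate, relaxed molecules of the two sides at ωB97M-V/def2-TZVP//B3LYP-D3(BJ)/def2-SVP in the gas phase: the endo substituted carbon at oxygen path, -41.2 kcal/mol, and the exo substituted carbon at oxygen path, -41.2 kcal/mol, about the same; the endo substituted carbon at carbon path, -39.9 kcal/mol, and the exo substituted carbon at carbon path, -39.9 kcal/mol, about the same.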